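What happens to the atoms of this amidine when its acyl group changes nitrogen, and how high is the barrier?

Let us begin with the drawing and with the groups on its reacting atoms: `CC/[N:5]=[C:4](\C)[N:7](C)[C:8](=O)C(F)(F)F>>CC[N:5](/[C:4](C)=[N:7]/C)[C:8](=O)C(F)(F)F`.

The step drawn here, read from left to right, is a 1,3-shift of an acyl group between the two nitrogens of an amidine.

Take the left-hand structure slowly. The carbon C4 stands between the two nitrogens and also carries a methyl group. It has a double bond to N5 and a single bond to N7. N5 bears an ethyl group, and C4 is its one other neighbour. N7 has three neighbours: C4, a methyl group and C8. C8 is the carbonyl carbon of the acyl group. Besides N7, it holds a doubly bonded oxygen and a trifluoromethyl group. The molecule has no ring and no formal charge. The ethyl group on one nitrogen and the methyl group on the other tell the two ends of the amidine apart, so the right-hand structure is a different molecule from the left-hand one.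

Now read the changes, which all lie among the four atoms C4, N5, N7 and C8. One bond breaks and one forms: C8-N7 breaks, and C8-N5 forms as a new bond from the same carbonyl carbon. The two bonds at C4 change their order as well: N7-C4 rises to a double bond, and C4-N5 drops to a single bond. The carbonyl oxygen, the trifluoromethyl group and the three alkyl groups keep the atoms that they are attached to, and no atom is gained or lost.

What is new in the product is this: N5 bears the acyl group, and N7, with its methyl group, is the doubly bonded nitrogen.

In this class one molecule passes through the saddle point; level, geometries and harmonic frequencies: B3LYP-D3(BJ)/def2-SVP; an ideal gas, 298.15 K, 1 atm; barriers count from the reactant at its lowest located minimum. The Gibbs free energy of activation is the electronic barrier plus the changes in zero-point energy and thermal enthalpy, plus the entropy term, which is minus the temperature times the change in entropy. This reaction's barrier: 21.1 kcal/mol in electronic energy, 20.0 kcal/mol in free energy; the correction is -1.1 kcal/mol. Over 59 counted reactions of the class: a median of -1.3 kcal/mol, -2.1 kcal/mol to -0.5 kcal/mol for four in five; here it lies inside that range. A margin of 0.8 kcal/mol around the electronic barrier less 1.3 kcal/mol took in at least four in five of these reactions: keep it for a further reaction. Here: 19.8 kcal/mol with the median correction, 20.0 kcal/mol by the calculation: 0.2 kcal/mol apart, inside the margin.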